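One bond has to be made and two have to be broken in `CC(=O)c1ccc([Se@:8]([CH2:9][CH3:7])=[O:4])cc1>>[CH2:7]=[CH2:9].CC(=O)c1ccc([Se:8][OH:4])cc1`: H7-O4 is new on the product side, while H7-C7 and C9-Se8 are gone. As drawn, from left to right, this step is a selenoxide syn elimination. The left side is a single molecule, `[CH3:7][CH2:9][Se@:8](=[O:4])c1ccc(C(C)=O)cc1`. Its selenium atom, Se8, is a stereocentre as drawn and carries three groups: the oxygen O4 by a double bond, an ethyl group through its methylene carbon C9, and a benzene ring with an acetyl group in the para position. The methyl carbon of that ethyl group is C7, and H7 is one of its three hydrogens. The atoms C7, C9, Se8 and O4 form a chain in that order, with H7 at the C7 end. On the right stand two separate molecules. One is ethene, `[CH2:7]=[CH2:9]`, made of C7, C9 and four hydrogens; C7-C9 rises to a double bond. The other is `CC(=O)c1ccc([Se:8][OH:4])cc1`, in which Se8 has two neighbours, a ring carbon and O4, each by a single bond, and is no stereocentre. H7 passes from C7 to O4 and stands there as the hydrogen of a hydroxyl group. The comparison is of electronic energies in the gas phase; by reaction energy is meant the difference between the separate, relaxed molecules of the two sides; one set of geometries, optimised at B3LYP-D3(BJ)/def2-SVP, serves both levels. This step's reaction energy reads 4.2 kcal/mol at M06-2X/def2-TZVP and 5.1 kcal/mol at ωB97M-V/def2-TZVP: a shift of +0.9 kcal/mol. For this class (99 counted steps), the same change of level shifts the reaction energy by +1.0 kcal/mol in the median, by +0.6 kcal/mol to +1.4 kcal/mol in eight of ten; this step is among those counted and lies inside that span. For a further step in this class, add 1.0 kcal/mol to its reaction energy at M06-2X/def2-TZVP to estimate the one at ωB97M-V/def2-TZVP; the margin is 0.4 kcal/mol, as far as that span reaches from the median; the margin tells how well the one level can stand in for the other in this class, not how accurate either is. Worked on this step, 4.2 kcal/mol plus 1.0 kcal/mol makes 5.2 kcal/mol; the value computed at ωB97M-V/def2-TZVP is 5.1 kcal/mol; the difference, 0.1 kcal/mol, is inside the margin.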